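`C[c:6]1[n:4][cH:3][n:1]([CH3:5])[cH:7]1`

The reactant is a five-membered ring with two nitrogens. The methyl group C5 sits on the ring nitrogen N1, whose neighbours in the ring are C3 and C7. C3 carries a hydrogen and lies between N1 and the second ring nitrogen, N4. C7 also carries a hydrogen, and C6, which lies between C7 and N4, carries the other methyl group. The reaction as drawn is `C[c:6]1[n:4][cH:3][n:1]([CH3:5])[cH:7]1>>C[C:6]1=[N:4][C@@H:3]([CH3:5])[N:1]=[CH:7]1`. On the right-hand side C5 is bonded to C3, which now carries both a hydrogen and the methyl group and has become a saturated ring carbon, while N1 carries no substituent. One bond forms, C5-C3, and one breaks, C5-N1, so the methyl group moves from N1 to the adjacent C3. The ring stays five-membered, and its bonds are redrawn: N1-C7 rises to a double bond, N4-C6 rises to a double bond, C3-N4 drops to a single bond and C6-C7 drops to a single bond.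

From these structures the forecaster reasoned that the step would sacrifice the aromatic stabilisation of the ring. The forecaster judged the forward direction strongly uphill. The reverse shift back onto nitrogen would be the easy direction. An uphill step of this kind should have its transition state near the product side; the forecaster expected a late transition state. The forecaster took a neutral shift of a saturated alkyl group to the neighbouring atom to be orbitally poor (mistakenly as far as orbital symmetry goes, since in this ring it is an allowed sigmatropic shift), and expected the loss of ring stabilisation to add to the barrier. The migrating carbon should cross the N1-C3 edge in a bridged arrangement. The forecaster reasoned that only the developing overlap at C3 would push the methyl group off N1, so C5-N1 should loosen before C5-C3 develops. The forecaster pictured both changes in a single stage with one transition state and no intermediate.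

To follow the reaction along its path, attention goes to the two bonds at the migrating carbon, C5-N1 and C5-C3: the bond that is lost and the bond that is made. Here energies are given in electronic energy at B3LYP-D3(BJ)/def2-SVP in the gas phase, unless something else is named, and a barrier is counted from the minimum at the reactant end of the path. For the bonds, the bond orders are of Wiberg's kind, in the IAO basis. How do these two bonds look near the beginning of the part of the path in which they change? 4% into the stretch of the path in which the bonds change, the electronic energy at B3LYP-D3(BJ)/def2-SVP in the gas phase stands at 32.2 kcal/mol above the minimum at the reactant end of the path; C5-C3 is 2.17 Å long (bond order 0.05), C5-N1 is 1.53 Å long (0.93). The same pair of bonds deserves a second look at a point further along the path. 49% into that stretch the energy stands at 62.0 kcal/mol; C5-C3 is 2.00 Å long (bond order 0.36), C5-N1 is 1.90 Å long (0.53). The point at 49% of that stretch is not the path's end: its energy stands 50.3 kcal/mol above the minimum at the product end of the path. The step comes with a reaction energy of 11.7 kcal/mol in electronic energy between the minima at the two ends of the path at B3LYP-D3(BJ)/def2-SVP in the gas phase.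

How high is the pass that the methyl group has to cross? The calculation gives a barrier of 62.5 kcal/mol in electronic energy above the minimum at the reactant end of the path at B3LYP-D3(BJ)/def2-SVP in the gas phase, and beside it stands a barrier of 59.0 kcal/mol in electronic energy above the minimum at the reactant end of the path at ωB97M-V/def2-TZVP//B3LYP-D3(BJ)/def2-SVP in the gas phase. On the height of the pass, the blind forecast of 65.0 kcal/mol for the barrier in electronic energy above the minimum at the reactant end of the path at B3LYP-D3(BJ)/def2-SVP in the gas phase lies 2.5 kcal/mol over the calculated value.

Where on the path does the saddle point lie? The transition state lies at 53% of the stretch of the path in which the bonds change. As to its position, the blind forecast that the transition state would be late does not hold: judged by how far the bond changes have come, the transition state is central.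

Do the two bonds at C5 change together or one after the other? C5-C3 reaches half of its change at 57% of the stretch of the path in which the bonds change; C5-N1 reaches half of its change at 50% of that stretch. The blind forecast that C5-N1 would change before C5-C3 along the path has the numbers leaning in its favour: they put C5-N1 ahead, though not by enough on every measure for a firm call. Taking the profile as a whole, the forecast that the path would run in one stage holds: the path has a single stage.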